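`C/[N:9]=[CH:3]/[O:2][CH:6]=O>>C[N:9]([CH:3]=[O:2])[CH:6]=O`

`COc1ccc([C:6](=O)[O:2]/[CH:3]=[N:9]/C)cc1>>COc1ccc([C:6](=O)[N:9](C)[CH:3]=[O:2])cc1`

The two reactions shown share their class: either one, taken from left to right as drawn, is a Mumm rearrangement.

One change separates the two structures: C6 bears a hydrogen in the hydrogen member and a 4-methoxyphenyl group in the 4-methoxyphenyl member. On the left-hand side of each reaction stands a single open-chain molecule: N9, with its methyl group, is double-bonded to C3, and C3 is joined through O2 to the carbonyl carbon C6. On the right-hand side stands one molecule again, an imide: N9 carries its methyl group and two carbonyl carbons, C3 and C6, and O2 is the carbonyl oxygen of C3. The bond changes are shared by both members. The N9-C6 bond is new on the right-hand side, and the O2-C6 bond is gone. C3-O2 rises to a double bond, and C3-N9 drops to a single bond. The changed group sits directly on C6, an atom whose bonds change, on each side: on the left C6 is bonded to O2, on the right to N9. The 4-methoxyphenyl group is attached to C6 through a ring carbon. Its methoxy group stands para to that ring carbon, further off.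

Both reaction energies are defined alike: the difference between the reactant and the product, each at its lowest located minimum, with the left-hand side subtracted; what is compared throughout is the electronic reaction energy in the gas phase; structures are not part of the comparison: reactants and products are those optimised at B3LYP-D3(BJ)/def2-SVP for both levels; two reaction energies within 1.0 kcal/mol of each other are too close to call; otherwise the more negative one is named as the lower.

The hydrogen member's reaction energy at M06-2X/def2-TZVP amounts to -20.4 kcal/mol, the 4-methoxyphenyl member's to -17.4 kcal/mol; the hydrogen member's reaction energy is the lower of the two, by 3.0 kcal/mol.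

Taken at ωB97M-V/def2-TZVP, the reaction energy is -20.7 kcal/mol in the hydrogen member's case and -17.8 kcal/mol in the 4-methoxyphenyl member's, so that the hydrogen member lies 2.9 kcal/mol lower.

On paper, the 4-methoxyphenyl member's reaction forwards and the hydrogen member's backwards add up to an exchange, whose energy is the 4-methoxyphenyl member's reaction energy less the hydrogen member's.

The hydrogen member's reaction energy shifts by -0.3 kcal/mol between M06-2X/def2-TZVP and ωB97M-V/def2-TZVP; the 4-methoxyphenyl member's shifts by -0.4 kcal/mol; the difference between the two changes by 0.1 kcal/mol, from +3.0 kcal/mol to +2.9 kcal/mol.

For this class the count runs over 141 pairs, which draw on 117 reactions: this change of level shifts a reaction energy by 0.3 kcal/mol and the difference within a pair by 0.2 kcal/mol, median sizes; in eight pairs out of ten the difference changes by at most 0.9 kcal/mol; 108 pairs can be ranked at M06-2X/def2-TZVP, and at ωB97M-V/def2-TZVP the ranking is unchanged in 105, reversed in none and lost, as too close, in 3; this pair is one of the pairs counted for the class.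

If a pair is a new one of this class, take the difference as it stands at M06-2X/def2-TZVP and use that value at ωB97M-V/def2-TZVP: eight pairs out of ten stay within 0.9 kcal/mol; in 105 of the 108 ranked pairs the lower member stays the same; for a single reaction energy the median shift is 0.3 kcal/mol: above a difference's 0.2 kcal/mol, yet under twice that; the accuracy of either level is not what these counts test.

Held against that rule, this pair's difference changes by 0.1 kcal/mol, within the rule's 0.9 kcal/mol; and the hydrogen member keeps the lower reaction energy from M06-2X/def2-TZVP to ωB97M-V/def2-TZVP.

How often such an estimate holds was counted on some computed cases of the class; for further cases it may hold less often.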